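I start with the drawing: `[cH:1]1[cH:9][n:6][n:5][cH:8][n:10]1.CO/[CH:3]=[CH:4]/C=O>>CO[C@@H:3]1[C@@H:9]2[CH:1]=[N:10][C@@H:8]([N:5]=[N:6]2)[C@H:4]1C=O`. The ring of `[cH:1]1[cH:9][n:6][n:5][cH:8][n:10]1` has six atoms, three of them nitrogen. C9 carries a hydrogen and sits between C1 and N6. C8 carries a hydrogen and sits between N5 and N10. That puts C9 and C8 across the ring from each other, with N6 and N5 on one side and C1 and N10 on the other. In `CO/[CH:3]=[CH:4]/C=O` the methoxy group stands on C3 and the aldehyde group stands on C4. C3 and C4 share the double bond. Now the changes. C9-C3 forms. C8-C4 forms. C3-C4 drops to a single bond. N6-N5 rises to a double bond. C1-N10 rises to a double bond. The step drawn here, read from left to right, is a Diels-Alder reaction of an azine with an alkene or allene.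

So the ends are clear, and I turn to what lies between them. How high is the saddle point? Which number do I call the barrier? Does that number move with the kind of energy? Does it move with the zero of the count?

I fix the convention now. Unless something else is named, an energy here is an electronic energy at ωB97M-V/def2-TZVP on geometries from B3LYP-D3(BJ)/def2-SVP in the gas phase and a barrier is counted from the separated molecules. The calculation gives the step a 26.0 kcal/mol barrier at ωB97M-V/def2-TZVP//B3LYP-D3(BJ)/def2-SVP in the gas phase, in electronic energy, above the separated molecules.

Next I go through the kinds of energy, one at a time. The first correction brings a 27.2 kcal/mol barrier at ωB97M-V/def2-TZVP//B3LYP-D3(BJ)/def2-SVP in the gas phase, in electronic energy with zero-point energy, above the separated molecules. One rung on, I write down a 26.5 kcal/mol barrier at ωB97M-V/def2-TZVP//B3LYP-D3(BJ)/def2-SVP in the gas phase, in enthalpy, above the separated molecules. Now the quantity that needs a definition. The free energy of activation is the difference in Gibbs free energy between the saddle point and the starting state, the quantity that enters the rate of the step. The computed value is a 40.5 kcal/mol barrier at ωB97M-V/def2-TZVP//B3LYP-D3(BJ)/def2-SVP in the gas phase, in free energy (harmonic, 1 atm), above the separated molecules. Treating the low modes separately gives a 40.9 kcal/mol barrier at ωB97M-V/def2-TZVP//B3LYP-D3(BJ)/def2-SVP in the gas phase, in free energy (low modes after Grimme, 1 atm), above the separated molecules. Then I change the standard state. The harmonic treatment now has a 38.6 kcal/mol barrier at ωB97M-V/def2-TZVP//B3LYP-D3(BJ)/def2-SVP in the gas phase, in free energy (harmonic, 1 M), above the separated molecules. Beside it I place a 39.0 kcal/mol barrier at ωB97M-V/def2-TZVP//B3LYP-D3(BJ)/def2-SVP in the gas phase, in free energy (low modes after Grimme, 1 M), above the separated molecules.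

What about the zero? Up to here I counted from the separated molecules. The two partners also form a complex, and that minimum at the reactant end of the path is a starting point of its own. From there the calculation has a 30.6 kcal/mol barrier at ωB97M-V/def2-TZVP//B3LYP-D3(BJ)/def2-SVP in the gas phase, in electronic energy, above the complex of the two partners. The same saddle point also carries a 34.3 kcal/mol barrier at ωB97M-V/def2-TZVP//B3LYP-D3(BJ)/def2-SVP in the gas phase, in free energy (harmonic, 1 M), above the complex of the two partners. How far apart do the two zeros lie? Counted from the complex of the two partners the barrier in electronic energy at B3LYP-D3(BJ)/def2-SVP in the gas phase is 6.5 kcal/mol higher than counted from the separated molecules. One caution: in a basis of this size each partner borrows the other's basis functions once the two are close, which lowers the complex and the transition state by a few kcal/mol against the separated molecules (basis-set superposition).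

Where does the step lead? The step has a reaction energy of 7.0 kcal/mol at B3LYP-D3(BJ)/def2-SVP in the gas phase, in electronic energy, between the minima at the two ends of the path. I note a reaction energy of -0.3 kcal/mol at ωB97M-V/def2-TZVP//B3LYP-D3(BJ)/def2-SVP in the gas phase, in electronic energy, between the minima at the two ends of the path.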